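`OC[C:7](/[CH:3]=[CH:5]\[CH:1]=[CH2:8])=[CH2:2]>>OC[C:7]1=[CH:3][CH:5]=[CH:1][CH2:8][CH2:2]1`

`c1coc([C:7](/[CH:3]=[CH:5]\[CH:1]=[CH2:8])=[CH2:2])c1>>c1coc([C:7]2=[CH:3][CH:5]=[CH:1][CH2:8][CH2:2]2)c1`

Each of the two reactions drawn here, read from left to right, is a 6 pi electrocyclic ring closure.

In the hydroxymethyl member and the 2-furyl member alike, the working part of the molecule is the same: a chain of six carbons running C8, C1, C5, C3, C7, C2, with three double bonds in a row at C8-C1, C5-C3 and C7-C2. The middle one, C5-C3, is drawn cis. C8 and C2, the two chain ends, are plain methylene carbons. The ring closes between them: C8-C2 forms, and that is the one new bond in each reaction. No bond breaks. The double bonds shift along the chain: C8-C1 drops to a single bond, C5-C3 drops to a single bond, and C7-C2 drops to a single bond, while C1-C5 rises to a double bond and C3-C7 rises to a double bond. The one thing changed is the group on C7. The hydroxymethyl member carries a hydroxymethyl group there; the 2-furyl member carries a furan ring, joined through the ring carbon next to its oxygen. C7 is not an end of the new bond; it sits right next to C2, which is. Each product is a cyclohexadiene, a six-membered carbon ring with two double bonds in a row. The group stays on C7, now a ring carbon double-bonded to C3.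

All barriers here are electronic energies from one level, B3LYP-D3(BJ)/def2-SVP; at 1.0 kcal/mol or less a gap counts as too close to call; both media are asked on one set of geometries, optimised in the gas phase; a barrier means, for both members, the height above the reactant at its lowest located minimum.

The barriers in the gas phase are 26.0 kcal/mol for the hydroxymethyl member and 23.8 kcal/mol for the 2-furyl member: the 2-furyl member has the lower one, by 2.2 kcal/mol.

In a conductor-like polarizable continuum model of acetonitrile one finds a barrier of 25.8 kcal/mol for the hydroxymethyl member and of 23.5 kcal/mol for the 2-furyl member; between the two lies a gap of 2.3 kcal/mol, the 2-furyl member being the lower.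

The hydroxymethyl member's barrier moves by -0.2 kcal/mol from the gas phase to the conductor-like model of acetonitrile, the 2-furyl member's by -0.3 kcal/mol; taken as the 2-furyl member's barrier less the hydroxymethyl member's, the gap is -2.2 kcal/mol in the gas phase and -2.3 kcal/mol in the conductor-like model of acetonitrile, a move of 0.1 kcal/mol.

Over 108 counted pairs, made of 88 reactions of this class, the sizes of the moves have these medians: 0.2 kcal/mol for a barrier, 0.2 kcal/mol for a gap; for eight of ten gaps the move is 0.5 kcal/mol or less; where the gap is called in the gas phase, in 74 pairs, the order holds in the conductor-like model of acetonitrile in 67, turns in none and is too close to call in 7; this pair is among those counted.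

Should a further pair of this class come up, the gap in the gas phase stands for the gap in the conductor-like model of acetonitrile, give or take 0.5 kcal/mol in eight cases of ten; against a gap's 0.2 kcal/mol, a barrier's own median move is 0.2 kcal/mol: no more; what is counted is how the change of medium carries through a pair, not the error of the continuum model.

For this pair the gap's move is 0.1 kcal/mol: within the 0.5 kcal/mol of eight in ten; and the order stands: the lower barrier is the 2-furyl member's in the gas phase and in the conductor-like model of acetonitrile.

How often such an estimate holds was counted on some computed cases of the class; for further cases it may hold less often.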